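`Br[C:7]([CH:3]=[CH2:8])=[CH2:9].COC[C:5](C)=[S:6]>>COC[C@@:5]1(C)[CH2:9][C:7](Br)=[CH:3][CH2:8][S:6]1`

`Br[C:7]([CH:3]=[CH2:8])=[CH2:9].C[C:5](C1CC1)=[S:6]>>C[C@:5]1(C2CC2)[CH2:9][C:7](Br)=[CH:3][CH2:8][S:6]1`

The two reactions drawn here belong to one class: read from left to right, each is a hetero-Diels-Alder reaction of a diene with a thiocarbonyl compound.

Same in both the methoxymethyl member and the cyclopropyl member: the diene, a chain of four carbons running C9, C7, C3, C8, with a bromine on C7 and a methylene at each end. The partner in each is a thiocarbonyl compound, with C5 double-bonded to the sulfur S6 and a methyl group on C5. The bond changes are shared as well. Two bonds form: C9-C5 and C8-S6. No bond breaks outright. C5-S6 drops to a single bond, C9-C7 drops to a single bond and C3-C8 drops to a single bond, while C7-C3 rises to a double bond.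

The one thing changed is the second group on C5. In the methoxymethyl member it is a methoxymethyl group, joined to C5 through its methylene carbon, with the ether oxygen next along the chain. In the cyclopropyl member it is a cyclopropyl group, joined through one carbon of its three-membered ring. Either way, the varied group sits directly on C5, an atom that gains a new bond.

Each product is a six-membered ring of S6, C5, C9, C7, C3 and C8, with the bromine on C7. C5 now has four non-hydrogen neighbours: S6, C9, the methyl group and the varied group.

The energies at both levels rest on the geometries optimised at B3LYP-D3(BJ)/def2-SVP; for either member a barrier is the height above the separated molecules; the kind of energy and the medium stay the same throughout: electronic energy, in the gas phase; gaps of 1.0 kcal/mol or less are left uncalled.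

At B3LYP-D3(BJ)/def2-SVP one finds a barrier of 2.6 kcal/mol for the methoxymethyl member and of 8.1 kcal/mol for the cyclopropyl member; the methoxymethyl member's is the lower by 5.5 kcal/mol.

The methoxymethyl member's barrier stands at 6.8 kcal/mol and the cyclopropyl member's at 11.8 kcal/mol at B3LYP-D3(BJ)/def2-TZVP; the gap is 5.0 kcal/mol, and the lower barrier is the methoxymethyl member's.

The barriers move by +4.2 kcal/mol for the methoxymethyl member and by +3.7 kcal/mol for the cyclopropyl member between B3LYP-D3(BJ)/def2-SVP and B3LYP-D3(BJ)/def2-TZVP; taken as the cyclopropyl member's barrier less the methoxymethyl member's, the gap is +5.5 kcal/mol at B3LYP-D3(BJ)/def2-SVP and +5.0 kcal/mol at B3LYP-D3(BJ)/def2-TZVP, a move of 0.5 kcal/mol.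

Among 80 counted pairs that 107 reactions of the class form, a single barrier moves by a median of 3.5 kcal/mol, the gap of a pair by a median of 0.2 kcal/mol, signs left aside; eight of ten gaps stay within 0.5 kcal/mol; taken over the 57 pairs whose gap is called at B3LYP-D3(BJ)/def2-SVP: the same order at B3LYP-D3(BJ)/def2-TZVP in 56, the other order in none, too close to call in 1; the class's count takes in this pair too.

Turning to a further pair of the class, the gap at B3LYP-D3(BJ)/def2-SVP carries over to B3LYP-D3(BJ)/def2-TZVP as it is, within 0.5 kcal/mol in eight cases of ten; a barrier by itself moves by 3.5 kcal/mol in the median, at least twice as far as a gap (0.2 kcal/mol); these numbers are on the change of level alone, not on how true either level is.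

This pair's gap moves by 0.5 kcal/mol, within the allowance of 0.5 kcal/mol; the pair's order holds: the methoxymethyl member has the lower barrier at B3LYP-D3(BJ)/def2-SVP and at B3LYP-D3(BJ)/def2-TZVP.

How often such an estimate holds was counted on some computed cases of the class; for further cases it may hold less often.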